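Start with the drawn structures: `N#CC[N:1]=[N+:6]=[N-:5].Brc1ccc(C[C:3]#[CH:2])cc1>>N#CC[n:1]1[n:6][n:5][c:3](Cc2ccc(Br)cc2)[cH:2]1`. On the left, N1 is the azide end that carries a methylene group, and that methylene carries a cyano group. N5 is the other azide end and carries no substituent; N6 stands between them. In the alkyne, C2 is the terminal carbon and bears one hydrogen, while C3 bears a methylene group joined to a benzene ring with a bromine atom at its para position. On the right, the new bonds are N1-C2 and N5-C3, and a five-membered ring of N1, N6, N5, C3 and C2 has closed.

The step drawn here, read from left to right, is a 1,3-dipolar cycloaddition of an azide to an alkyne.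

All the structures used here come from one set of optimisations: the saddle point and the minima on both sides were optimised at B3LYP-D3(BJ)/def2-SVP in gas phase, and each further level is a single point on those geometries. What does each further level do to the barrier of this step? And what does the dispersion term contribute? Here the level is B3LYP-D3(BJ)/def2-SVP in the gas phase, energies are told in electronic energy and a barrier is measured from the separated molecules, save where something else is named.

Begin with the dispersion term. At B3LYP-D3(BJ)/def2-SVP, in electronic energy, the D3(BJ) dispersion term lowers the barrier, counted from the separated molecules, by 5.6 kcal/mol.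

The next change touches the basis set alone. With B3LYP-D3(BJ)/def2-SVP as the reference, B3LYP-D3(BJ)/def2-TZVP//B3LYP-D3(BJ)/def2-SVP gives a barrier, counted from the separated molecules, that is 3.6 kcal/mol higher, in electronic energy in the gas phase.

Then comes a change of method on the original basis set. With B3LYP-D3(BJ)/def2-SVP as the reference, ωB97X-D/def2-SVP//B3LYP-D3(BJ)/def2-SVP gives a barrier, counted from the separated molecules, that is 4.2 kcal/mol higher, in electronic energy in the gas phase.

How high, then, are the barriers themselves for this pair of molecules? Level after level on the same structures (the saddle point and the minima on both sides, from B3LYP-D3(BJ)/def2-SVP), the barrier in electronic energy above the separated molecules in the gas phase reads 13.4 kcal/mol at B3LYP-D3(BJ)/def2-SVP, 19.0 kcal/mol at B3LYP/def2-SVP, 17.0 kcal/mol at B3LYP-D3(BJ)/def2-TZVP and 17.6 kcal/mol at ωB97X-D/def2-SVP.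

Now the reaction energies, in the same order of levels, for the passage from the azide and the alkyne to the ring product. The series opens with a reaction energy that comes to -75.2 kcal/mol in electronic energy between the separate, relaxed molecules of the two sides at B3LYP-D3(BJ)/def2-SVP in the gas phase. Next comes a reaction energy that comes to -69.6 kcal/mol in electronic energy between the separate, relaxed molecules of the two sides at B3LYP/def2-SVP//B3LYP-D3(BJ)/def2-SVP in the gas phase. After it stands a reaction energy that comes to -66.9 kcal/mol in electronic energy between the separate, relaxed molecules of the two sides at B3LYP-D3(BJ)/def2-TZVP//B3LYP-D3(BJ)/def2-SVP in the gas phase. The series closes on a reaction energy that comes to -81.8 kcal/mol in electronic energy between the separate, relaxed molecules of the two sides at ωB97X-D/def2-SVP//B3LYP-D3(BJ)/def2-SVP in the gas phase.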